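On seeing `c1cccc(C2CCN(CC2)CCC[N:5](CCC[CH2:8][Br:3])CCC#N)c1>>C(C[N+:5]1([CH2:8]CCC1)CCC#N)CN1CCC(CC1)c1ccccc1.[Br-:3]`, the forecaster thought that the lone pair of N5 should attack C8 from the back while bromide leaves. The change drawn is a displacement of bromide by an amine of the same chain, which closes a ring. Two bonds change in the drawing: N5-C8 forms and C8-Br3 breaks. The reactant is one neutral molecule. The products are a cation with a five-membered ring and a bromide anion.

The forecaster reasoned that a neutral molecule turning into two opposite charges should pay for that separation in the barrier. It argued that the transition state should be late and should carry much of the separated charge. The forecaster judged N5 a good nucleophile, though the cyanoethyl group should trim its donor power slightly. The forecaster thought that the four-carbon tether should hold N5 close to C8 and help the barrier. It expected the same tether to bend the approach away from a straight line, at some cost in energy. Bromide should be a good leaving group, and the side chains and the cyano group should absorb part of the developing charge. Attraction between the departing bromide and the ring hydrogens should also help. The forecaster concluded with one figure for the barrier. It reasoned that the charge separation should demand a strongly stretched C8-Br3 and a short N5-C8, and it guessed one length for each.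

Now the calculation. The origin of energies and geometries is OrbMol v2 (a neural network potential). For everything below, barriers count from the minimum on the reactant side, as gas-phase electronic energy, where nothing else is named. The overall step has a reaction energy that comes to 1.3 kcal/mol between the minima at either end, where the products lie together as an ion pair.

Next comes the height of the climb. The calculation gives a 21.2 kcal/mol barrier. The blind guess of 21.0 kcal/mol for the barrier lay 0.2 kcal/mol too low. One starting conformer stands behind the barrier.

Now the bonds. The bond orders are Wiberg's, computed with GFN2-xTB. Take the bond that forms. The product geometry gives the target, N5-C8 at 1.54 Å at the path's product end. The computed structure has N5-C8 with a bond order of 0.32 at the saddle and N5-C8 at 2.04 Å in the transition structure. The guess of 2.02 Å for N5-C8 ended up 0.02 Å too short.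

On the other side stands the bond that breaks. The computation shows C8-Br3 at 1.95 Å at the path's reactant end. The optimised structure shows C8-Br3 with a bond order of 0.55 in the transition state and C8-Br3 at 2.50 Å at the saddle. The guess of 2.60 Å for C8-Br3 turned out 0.10 Å too long. The potential aims to copy ωB97M-V/def2-TZVPD. The uphill reaction energy belongs to the gas phase. A polar solvent stabilises the ammonium and bromide ions, and there such a ring closure runs downhill.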